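The forecaster could see two molecules and the bonds that change between them, and it could see no number of the calculation. The drawing runs `Clc1cccc([C:7]#[N+:3][O-:4])c1.COC[C:9]#[CH:1]>>COC[c:9]1[c:7](-c2cccc(Cl)c2)[n:3][o:4][cH:1]1`.

The step drawn here, read from left to right, is a 1,3-dipolar cycloaddition of a nitrile oxide to an alkyne.

Partner A is `[O-:4][N+:3]#[C:7]c1cccc(Cl)c1`, which bears N3, O4 and C7, and partner B is `[CH:1]#[C:9]COC`, which bears C1 and C9. In partner A, C7 carries the chlorophenyl ring and is triple-bonded to N3, and N3 carries O4. N3 bears a formal positive charge and O4 a formal negative one. In partner B a triple bond joins C1 and C9; C1 bears a hydrogen and C9 bears the methoxymethyl group.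

Which atoms must meet? Two bonds must form, C7-C9 and O4-C1. The product is a five-membered ring of O4, N3, C7, C9 and C1, with the chlorophenyl ring on C7 and the methoxymethyl group on C9, while C1 keeps its hydrogen.

Where should the two new bonds stand at the saddle point? The forecaster reasoned that the carbon end of the dipole should have the larger coefficient. It reasoned that the carbon-carbon interaction should be stronger at long range. It expected C7-C9 to be the shorter of the two contacts and O4-C1 the longer.

How far along should the transition state be? The forecaster reasoned that both bonds would still be long compared with their final lengths. It concluded that a strongly exothermic ring closure should have an early transition state.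

What should the barrier be? The forecaster reasoned that the barrier should carry an entropic penalty because two loose partners would become one ordered structure. It reasoned that alkynes should react a bit slower than alkenes because of their stiffer geometry.

What does the path look like? The calculation finds a single imaginary frequency of 439i cm-1, and the path runs in one stage.

The carbon-carbon contact comes up now. The optimised transition state has C7-C9 measuring 2.26 Å at the transition state. The forecast of 2.20 Å for C7-C9 came out 0.06 Å too short, which counts as a hit.

On the oxygen side stands O4-C1 measuring 2.25 Å. The forecast of 2.42 Å for O4-C1 came out 0.17 Å too long.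

What remains of the distance to the ring? The computed path ends with C7-C9 measuring 1.44 Å at the product end of the path and O4-C1 measuring 1.34 Å.

Which pair of frontier orbitals lies closer? Partner A has the HOMO of partner A at -6.7 eV at B3LYP-D3(BJ)/def2-SVP and the LUMO of partner A at -1.8 eV at B3LYP-D3(BJ)/def2-SVP. Partner B has the HOMO of partner B at -7.4 eV at B3LYP-D3(BJ)/def2-SVP and the LUMO of partner B at 0.6 eV at B3LYP-D3(BJ)/def2-SVP. The gap from the HOMO of partner B to the LUMO of partner A at B3LYP-D3(BJ)/def2-SVP, 5.6 eV, is smaller than the gap from the HOMO of partner A to the LUMO of partner B at B3LYP-D3(BJ)/def2-SVP, 7.3 eV.

How far has the bonding itself come? Bond orders are Wiberg bond orders in the IAO basis and charges are IAO charges, at B3LYP-D3(BJ)/def2-SVP. The two new bonds stand at a C7-C9 bond order of 0.26 at the transition state and an O4-C1 bond order of 0.23. The bonds that the partners bring along show an N3-O4 bond order of 1.41, a C7-N3 bond order of 2.09 and a C9-C1 bond order of 2.59. C7-C9 stands at 21% of its change in bond order, and O4-C1 stands at 19% of its change in bond order. The two forming bonds have made 20% of their change in bond order on average. The blind forecast that the transition state would be early holds: this is an early transition state.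

That leaves the energies. Unless something else is named, barriers are counted from the complex of the two partners and given in free energy (harmonic, 1 M), in the gas phase, at PBE0-D3(BJ)/def2-TZVP//B3LYP-D3(BJ)/def2-SVP. For the step as a whole there is a reaction energy of -72.6 kcal/mol in free energy (harmonic, 1 M) between the minima at the two ends of the path at PBE0-D3(BJ)/def2-TZVP//B3LYP-D3(BJ)/def2-SVP in the gas phase. The way to the transition state passes a barrier that comes to 19.7 kcal/mol in free energy (harmonic, 1 M) above the complex of the two partners at PBE0-D3(BJ)/def2-TZVP//B3LYP-D3(BJ)/def2-SVP in the gas phase. The blind forecast of 21.0 kcal/mol for the barrier in free energy (harmonic, 1 M) above the complex of the two partners at PBE0-D3(BJ)/def2-TZVP//B3LYP-D3(BJ)/def2-SVP in the gas phase came out 1.3 kcal/mol too high, which counts as a hit.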